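How can the one saddle point of `C[CH2:5][C:4][N:9](C)C>>C/[CH:5]=[CH:4]\[N:9](C)C` have several different barriers?

Let us start with the bonds and leave the numbers for a moment. H5-C4 forms and H5-C5 breaks: the hydrogen H5 moves between two neighbouring carbons. C4 carries the dimethylamino group, and in `C[CH2:5][C:4][N:9](C)C` it has only two bonds, one to C5 and one to N9. C5 carries the methyl group and two hydrogens, H5 among them. In `C/[CH:5]=[CH:4]\[N:9](C)C`, C5-C4 rises to a double bond.

The step drawn here, read from left to right, is a 1,2-shift of hydrogen in a singlet carbene.

The structures tell us which atoms move, and they leave two questions open. How high is the saddle point that H5 has to cross? And when somebody quotes that height, which kind of energy is being quoted, and how much does that choice change the number?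

We need a convention before any number: the level is ωB97M-V/def2-TZVP//B3LYP-D3(BJ)/def2-SVP in the gas phase and the energies are given in electronic energy, unless something else is named; a barrier is counted from the reactant at its lowest located minimum. In the calculation, the step has a barrier in electronic energy above the reactant at its lowest located minimum at ωB97M-V/def2-TZVP//B3LYP-D3(BJ)/def2-SVP in the gas phase that comes to 32.4 kcal/mol. This number treats the molecule as being at rest, and vibration enters with the next term.

Zero-point energy is the vibrational energy that a molecule keeps even at absolute zero. With that term included, the step shows a barrier in electronic energy with zero-point energy above the reactant at its lowest located minimum at ωB97M-V/def2-TZVP//B3LYP-D3(BJ)/def2-SVP in the gas phase that comes to 29.5 kcal/mol. Written as a shift, going from electronic energy to electronic energy with zero-point energy at B3LYP-D3(BJ)/def2-SVP in the gas phase lowers the barrier, counted from the reactant at its lowest located minimum, by 2.9 kcal/mol.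

Enthalpy is the next kind along the way, and with it the step has a barrier in enthalpy above the reactant at its lowest located minimum at ωB97M-V/def2-TZVP//B3LYP-D3(BJ)/def2-SVP in the gas phase that comes to 29.4 kcal/mol. Written as a shift again, going from electronic energy to enthalpy at B3LYP-D3(BJ)/def2-SVP in the gas phase lowers the barrier, counted from the reactant at its lowest located minimum, by 3.0 kcal/mol.

Now we come to free energy, starting with all modes harmonic. The same saddle point then stands at a barrier in free energy (harmonic, 1 atm) above the reactant at its lowest located minimum at ωB97M-V/def2-TZVP//B3LYP-D3(BJ)/def2-SVP in the gas phase that comes to 29.9 kcal/mol. The shift for this kind is also worth having: going from electronic energy to free energy (harmonic, 1 atm) at B3LYP-D3(BJ)/def2-SVP in the gas phase lowers the barrier, counted from the reactant at its lowest located minimum, by 2.4 kcal/mol.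

What happens when the low modes are treated after Grimme, with the standard state left as it was? The step then shows a barrier in free energy (low modes after Grimme, 1 atm) above the reactant at its lowest located minimum at ωB97M-V/def2-TZVP//B3LYP-D3(BJ)/def2-SVP in the gas phase that comes to 29.6 kcal/mol. As a shift, going from electronic energy to free energy (low modes after Grimme, 1 atm) at B3LYP-D3(BJ)/def2-SVP in the gas phase lowers the barrier, counted from the reactant at its lowest located minimum, by 2.8 kcal/mol.

The last choice to look at is the standard state. With harmonic modes and the molar standard state, the step has a barrier in free energy (harmonic, 1 M) above the reactant at its lowest located minimum at ωB97M-V/def2-TZVP//B3LYP-D3(BJ)/def2-SVP in the gas phase that comes to 29.9 kcal/mol. With the low modes after Grimme and that same molar standard state, it has a barrier in free energy (low modes after Grimme, 1 M) above the reactant at its lowest located minimum at ωB97M-V/def2-TZVP//B3LYP-D3(BJ)/def2-SVP in the gas phase that comes to 29.6 kcal/mol.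

So much for the climb; now for where the step leads, once the former H5 sits on C4. The path has a reaction energy of -33.7 kcal/mol in electronic energy between the minima at the two ends of the path at ωB97M-V/def2-TZVP//B3LYP-D3(BJ)/def2-SVP in the gas phase. It also has a reaction energy of -37.1 kcal/mol in electronic energy between the minima at the two ends of the path at B3LYP-D3(BJ)/def2-SVP in the gas phase.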